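The ring in which the bonds change is read from the reaction as drawn: `C[C:9](C)=[N+:4]=[N-:3].C/[CH:8]=[CH:7]/[N+](=O)[O-]>>C[C:9]1(C)[N:4]=[N:3][C@@H:7]([N+](=O)[O-])[C@@H:8]1C`. At the saddle point the reacting atoms C9, N4, N3, C7 and C8 form a ring of five atoms. The step drawn here, read from left to right, is a 1,3-dipolar cycloaddition of a diazo compound to an alkene.

The diazo compound is `C[C:9](C)=[N+:4]=[N-:3]`. Its three-atom chain runs from C9 through N4 to N3. C9 is a carbon with two methyl groups and no hydrogen; it is doubly bonded to N4, and N4 is doubly bonded to N3. As drawn, N4 bears a formal positive charge and N3 a formal negative charge, and N3 carries no other substituent. The alkene is `C/[CH:8]=[CH:7]/[N+](=O)[O-]`. Its double bond joins C8 and C7, and each of these two carbons bears one hydrogen. C8 carries a methyl group, C7 carries a nitro group, and the two groups stand trans across the double bond as drawn. The nitro group is bonded to C7 through its nitrogen atom, which bears a formal positive charge, while one of its oxygen atoms bears a formal negative charge.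

The two ends of the chain meet the two alkene carbons in one specific pairing. Between C9 and C8 a new bond forms, which joins C9 to the carbon bearing the methyl group. Between N3 and C7 a new bond forms, which joins N3 to the carbon bearing the nitro group. Two bonds form in this step, and no bond is cut through. C9-N4 drops to a single bond, and C8-C7 drops to a single bond. N4 and N3 are joined by a double bond on both sides of the arrow as drawn, and the formal charges on these two atoms are absent from the product, `C[C:9]1(C)[N:4]=[N:3][C@@H:7]([N+](=O)[O-])[C@@H:8]1C`.

The product holds a five-membered ring of three carbons and two nitrogens. In it C9 keeps its two methyl groups and is bonded to N4 and to C8. C8 bears its methyl group and one hydrogen. C7 bears the nitro group and one hydrogen, and it is bonded to N3. Each of C8 and C7 has four different substituents in the product, and the drawing gives each a defined configuration.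

How far a bond has come means the share that it has made of its change in Wiberg bond order between the path's two ends; energies are electronic, at B3LYP-D3(BJ)/def2-SVP, in the gas phase, counted from the complex of the two partners. This step's barrier is 10.1 kcal/mol and its reaction energy -23.7 kcal/mol. At the saddle point C9-C8 measures 2.18 Å (bond order 0.39) and N3-C7 measures 2.38 Å (bond order 0.22). The 657 steps of its class, computed alike, have a median of 34% for how far the two forming bonds have come at the saddle point, and eight of ten lie between 27% and 39%; here it is 31% on the mean: this step lies inside that span. Cut in two at their median reaction energy, -23.3 kcal/mol, these steps part so: the more downhill half has its saddle points at a median of 32%, the other half at 37%: in this class the bonds have come less far at the saddle points of the more downhill steps; this step is of the more downhill half. Three classes computed alike, in the order of their median reaction energies, each with that median and with the median of how far the bonds have come at its saddle points: 120 steps of the kind an epoxidation of an alkene by a peracid (the Prilezhaev reaction): -52.6 kcal/mol, 28%; this step's own class, 657 steps: -23.3 kcal/mol, 34%; 46 steps of the kind a 1,3-shift of a silyl group from nitrogen to oxygen: +9.2 kcal/mol, 51%. For steps of this kind the more reliable ωB97M-V/def2-TZVP puts the reaction energy about 8 kcal/mol lower than B3LYP-D3(BJ)/def2-SVP does, which would make it about -32 kcal/mol for this step. At ωB97M-V/def2-TZVP the median reaction energy for this step's class would be about -31 kcal/mol in place of -23.3 kcal/mol.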